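`Cc1ccc(-[c:2]2nc[cH:6][n:5][n:8]2)cc1` is a six-membered ring with three nitrogen atoms. C2 carries the methylphenyl group and is bonded to N8; N8 is bonded to N5, and N5 to C6, which carries a hydrogen. C2 and C6 thus stand across the ring from each other, with N8 and N5 between them on one side. In `CO[C:4]#[CH:7]` a triple bond joins C4, which carries the methoxy group, to C7, which carries a hydrogen. The reaction as drawn is `Cc1ccc(-[c:2]2nc[cH:6][n:5][n:8]2)cc1.CO[C:4]#[CH:7]>>CO[c:4]1[cH:6]cn[c:2](-c2ccc(C)cc2)[cH:7]1.[N:5]#[N:8]`. The labels pair C7 with C2 and C4 with C6: C2-C7 and C6-C4 form, and C2-N8 and N5-C6 break. N5 and N8 stay joined and leave as `N#N`. The ring of `CO[c:4]1[cH:6]cn[c:2](-c2ccc(C)cc2)[cH:7]1` has six members, one of them nitrogen. In it the methoxy group stands on C4, and C7 lies between C4 and C2, the carbon with the methylphenyl group. C6 and C7 each keep their hydrogen. The unlabelled nitrogen and the unlabelled carbon of the starting ring stay in place between C2 and C6.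

As drawn, from left to right, this step is a Diels-Alder reaction of a triazine or pyridazine with an alkyne in which dinitrogen leaves in the same kinetic step. From the saddle point the path followed at this level leads down to the aromatic ring and dinitrogen and passes the bicyclic adduct's geometry without stopping at a minimum.

For all that comes next, unless something else is named, an energy here is an electronic energy at B3LYP-D3(BJ)/def2-SVP in the gas phase and a barrier is counted from the complex of the two partners. By bond order is meant the Wiberg bond order in the IAO basis. How high is the climb to the saddle point? The calculation gives a barrier of 27.2 kcal/mol at B3LYP-D3(BJ)/def2-SVP in the gas phase, in electronic energy, above the complex of the two partners. Beside it stands a barrier of 27.9 kcal/mol at ωB97M-V/def2-TZVP//B3LYP-D3(BJ)/def2-SVP in the gas phase, in electronic energy, above the complex of the two partners. Where on the way does the transition state lie? The transition state comes at 15% of the stretch of the path in which the bonds change. Judged by how far the bond changes have come at the transition state, 20% on average (under 40% early, over 60% late), the transition state is early; the per cent of the stretch says where it lies on the way, which is another measure. The path runs in two stages through a single transition state, with no minimum between them.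

The atoms to look at now are C2, C7, C6 and C4. 24% of the way along the stretch of the path in which the bonds change, the electronic energy at B3LYP-D3(BJ)/def2-SVP in the gas phase lies 19.3 kcal/mol above the complex of the two partners; C2-C7 measures 2.09 Å (bond order 0.55), C6-C4 measures 1.84 Å (0.67), C2-N8 measures 1.43 Å (1.07), N5-C6 measures 1.43 Å (1.08). Do the two bonds at C2, the new C2-C7 and the breaking C2-N8, change together or one after the other? Along the path C2-C7 changes before C2-N8. In figures, C2-C7 reaches half of its change at 29% of the stretch of the path in which the bonds change, and C2-N8 reaches half of its change at 71% of that stretch. At C6 the same kinds of bond meet: do C6-C4 and N5-C6 change together or one after the other? Along the path C6-C4 changes before N5-C6. And what of the two bonds that break, C2-N8 and N5-C6: do they change together or in sequence? Along the path N5-C6 and C2-N8 change together. How far has each of them come at the transition state? At the transition state, N5-C6 and C2-N8 are about equally far along.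

The bonds to look at next are C2-N8 and N5-C6, with C2 and C6 as their carbon ends. 74% of the way along the stretch of the path in which the bonds change, the electronic energy at B3LYP-D3(BJ)/def2-SVP in the gas phase lies 27.0 kcal/mol below the complex of the two partners; C2-C7 measures 1.49 Å (bond order 1.07), C6-C4 measures 1.47 Å (1.06), C2-N8 measures 1.76 Å (0.62), N5-C6 measures 1.73 Å (0.66). At 74% of that stretch the path is not yet at its end: the energy there lies 75.3 kcal/mol above the minimum at the product end of the path. The step as a whole has a -102.3 kcal/mol reaction energy at B3LYP-D3(BJ)/def2-SVP in the gas phase, in electronic energy, between the minima at the two ends of the path.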